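The bonds to make and break go by the atom labels in `N[NH:5][C@H:2](N)[NH:7][CH3:1]>>[H]/[N:7]=[CH:2]/N.N[NH:5][CH3:1]`. The bonds that change in this step: a carbon-nitrogen bond forms, two carbon-nitrogen bonds break and a carbon-nitrogen single bond becomes a double bond; the members of its class, steps that start from one molecule, drawn from a public data set and recomputed here, share this pattern. The class takes in which changing bonds share an atom and leaves out all else in a structure; in size the members go up to 10 non-hydrogen atoms.

The starting material `[CH3:1][NH:7][C@@H:2](N)[NH:5]N` is a single open-chain molecule built round C2, a drawn stereocentre that bears one hydrogen and three nitrogens: N5, N7 and an unlabelled amino nitrogen. N5 carries one hydrogen and a terminal amino group, and that makes a nitrogen-nitrogen bond on this arm of the chain. N7 carries one hydrogen and the methyl carbon C1, which bears three hydrogens. C1 and C2 are the two carbons of the molecule. Along the chain, N7 and C2 lie between C1 and N5. Every atom is drawn with zero formal charge. C1-N7 breaks and C1-N5 forms. C2-N5 breaks and C2-N7 rises to a double bond. At the saddle point the reacting atoms C1, N5, C2 and N7 form a ring of four atoms. Two molecules come out of the step. The new double bond C2-N7 stands in `[H]/[N:7]=[CH:2]/N`, where C2 bears one hydrogen and the amino group and N7 bears one hydrogen. The new bond C1-N5 stands in `[CH3:1][NH:5]N`, where N5 bears the methyl group, one hydrogen and the terminal amino group.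

The two barriers told here count from the minimum at the reactant end of the path; in this class one molecule passes through the saddle point; all at B3LYP-D3(BJ)/def2-SVP, geometries and harmonic frequencies too, as an ideal gas at 298.15 K and 1 atm. A free energy of activation holds more than the electronic barrier: the changes in zero-point energy and thermal enthalpy, and the entropy change times minus the temperature. This step has an electronic barrier of 81.4 kcal/mol; in free energy it stands at 78.5 kcal/mol: a correction of -2.9 kcal/mol. In the 156 steps counted for this class the median correction is -1.9 kcal/mol, four in five from -3.6 kcal/mol to -0.6 kcal/mol; this step's correction lies inside that range. On a further step of the class take 1.9 kcal/mol off the electronic barrier and keep a margin of 1.7 kcal/mol: that held in at least four of five counted steps. What the median correction gives here, 79.5 kcal/mol, misses the computed 78.5 kcal/mol by 1.0 kcal/mol: inside the margin.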